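At the reactant end of the path stand two partners. One is the azide `Fc1ccc([N:4]=[N+:7]=[N-:8])cc1`: a chain of three nitrogens, N4, N7 and N8, with N4 joined to a benzene ring that has fluorine on the position opposite N4. The other is the alkyne `c1coc([C:6]#[CH:1])c1`: C6 and C1 share the triple bond, C6 bears a furan ring and C1 bears a hydrogen. The whole reaction as drawn is `Fc1ccc([N:4]=[N+:7]=[N-:8])cc1.c1coc([C:6]#[CH:1])c1>>Fc1ccc(-[n:4]2[n:7][n:8][c:6](-c3ccco3)[cH:1]2)cc1`. The step drawn here, read from left to right, is a 1,3-dipolar cycloaddition of an azide to an alkyne.

Compare the two sides of the drawing. Two bonds form: N4-C1 and N8-C6. N4, the nitrogen that carries the benzene ring, meets C1, the carbon with the hydrogen. N8, the terminal nitrogen, meets C6, the carbon with the furan ring. The product carries a new five-membered ring, which bears the fluorinated benzene ring and the furan ring. That ring runs N4, N7, N8, C6, C1 and back to N4. N7-N8 and C1-C6 stay joined as links of it.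

Following N4-C1 and N8-C6 along the path calls for two conventions. What follows is electronic energy at B3LYP-D3(BJ)/def2-SVP in the gas phase, with each barrier counted from the complex of the two partners, wherever nothing else is named. The bond orders are of Wiberg's kind, in the IAO basis.

Where on the path does the transition state lie? 31% of the stretch of the path in which the bonds change lies before the transition state. The atoms to look at there are N4 and C1, N8 and C6. 31% into the stretch of the path in which the bonds change, the electronic energy at B3LYP-D3(BJ)/def2-SVP in the gas phase stands at 18.6 kcal/mol above the complex of the two partners; N4-C1 is 2.18 Å long (bond order 0.28), N8-C6 is 2.22 Å long (0.28). The climb to this saddle point comes out as an 18.6 kcal/mol barrier in electronic energy above the complex of the two partners at B3LYP-D3(BJ)/def2-SVP in the gas phase. Beside it stands a 22.4 kcal/mol barrier in electronic energy above the complex of the two partners at ωB97M-V/def2-TZVP//B3LYP-D3(BJ)/def2-SVP in the gas phase.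

How far have the two forming bonds come at this point? Early or late is judged here by the bond orders: on average the two forming bonds have come 22% of their way at the transition state (early under 40%, late over 60%), which makes it early; the place on the way, in per cent of the stretch, is a second measure.

Do N4-C1 and N8-C6 change together or one after the other? Along the path N8-C6 and N4-C1 change together. At the saddle point itself, N4-C1 and N8-C6 are about equally far along at the transition state. Bond by bond, N4-C1 has made half of its change by 55% of the stretch of the path in which the bonds change, and N8-C6 has made half of its change by 55% of that stretch. Along the path the bonds change in one stage.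

Next along the path, N4-C1 and N8-C6 are again the bonds to look at. 76% into the stretch of the path in which the bonds change, the electronic energy at B3LYP-D3(BJ)/def2-SVP in the gas phase stands at 17.1 kcal/mol below the complex of the two partners; N4-C1 is 1.69 Å long (bond order 0.91), N8-C6 is 1.66 Å long (0.94). The path goes on beyond the point at 76% of that stretch: the energy there is still 50.4 kcal/mol above the minimum at the product end of the path. The calculation finds a -67.5 kcal/mol reaction energy in electronic energy between the minima at the two ends of the path at B3LYP-D3(BJ)/def2-SVP in the gas phase.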